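The forecaster saw two drawn structures, the list of bonds that change, the method and the medium. It saw no energy, no length and no bond order. The open chain is `C[C:8](=[C:9]=O)/[CH:1]=[CH:5]\N`, the ring compound is `C[C:8]1=[CH:1][C@@H:5](N)[C:9]1=O`.

What do the drawings alone say? C8 carries a methyl group and is joined to C9, which bears the oxygen atom. C8 is also joined to C1, and C1 to C5, which bears the amino group. In the product C5 and C9 are bonded, so a four-membered ring has closed. C5-C9 forms. C8-C9 drops to a single bond, C8-C1 rises to a double bond, C1-C5 drops to a single bond. No bond breaks.

How high did the forecaster think the climb would be? The forecaster reasoned, mistakenly, that the amino group on C5 pushes electrons toward the carbon that must attack, whereas an enamine nitrogen enriches the far carbon, here C1 and not C5. It reasoned that C9 would readily accept them and pass them on to the oxygen atom. The forecaster argued that this push and pull should stabilise the saddle point beyond what a chain lacking the amino group would enjoy. It thought that the chain was already folded the right way, so that the cost of getting into position should be small. The barrier was therefore expected to be low for a ring closure of this kind.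

What was expected of the geometry? The forecaster pictured the new bond as stretched beyond its final length, yet close enough that the double bonds would already be disturbed. The saddle point should then lie midway between chain and ring, in the forecaster's view.

Now the energies, and a convention for them: barriers are counted from the minimum at the reactant end of the path; unless something else is named they are given in electronic energy, in the gas phase, at M06-2X/def2-TZVP//B3LYP-D3(BJ)/def2-SVP. For the ring closure the calculation finds that on the geometries optimised at B3LYP-D3(BJ)/def2-SVP, the saddle point's and those of the minima on both sides, the barrier in electronic energy above the minimum at the reactant end of the path in the gas phase comes to 38.1 kcal/mol at B3LYP-D3(BJ)/def2-SVP, 37.3 kcal/mol at ωB97M-V/def2-TZVP and 39.5 kcal/mol at M06-2X/def2-TZVP. On the height of the climb, the blind forecast of 15.0 kcal/mol for the barrier in electronic energy above the minimum at the reactant end of the path at M06-2X/def2-TZVP//B3LYP-D3(BJ)/def2-SVP in the gas phase lies 24.5 kcal/mol under the calculated value.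

Where does the ring compound lie relative to the chain? The computed path ends with a reaction energy of 3.5 kcal/mol in electronic energy between the minima at the two ends of the path at M06-2X/def2-TZVP//B3LYP-D3(BJ)/def2-SVP in the gas phase.

How close have the two carbon atoms come at the top? The optimised saddle point, where the reacting atoms form a ring of four, has C5-C9 measuring 2.10 Å at the transition state. The forecast of 2.15 Å for C5-C9 is 0.05 Å longer than the calculated value and counts as a hit. In the ring compound the same contact appears as C5-C9 measuring 1.58 Å at the product end of the path.

How far have the bonds changed at that point? A word on terms: by bond order is meant the Wiberg bond order in the IAO basis, by charge the IAO charge, at B3LYP-D3(BJ)/def2-SVP. The saddle point shows a bond order of 0.42 for C5-C9 at the transition state, and C5-C9 has covered 45% of the way to its product bond order. Around the ring stand a bond order of 1.31 for C8-C9, a bond order of 1.41 for C8-C1 and a bond order of 1.31 for C1-C5. As for the course of the path, the path has a single stage. On the place of the saddle point along it, the blind forecast that the transition state would be central holds: this is a central transition state.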